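What is the barrier of this step, and how does its value depend on the kind of energy quoted?

In the reaction `[CH:7]#[N+:9][CH2-:2].CN(C)C(=O)[CH:5]=[C:1](C)C>>CN(C)C(=O)[C@@H:5]1[CH2:2][N:9]=[CH:7][C:1]1(C)C`, C5 carries the dimethylamide group and one hydrogen, and C1, the other end of the double bond, carries two methyl groups. In the other molecule, C2 is a methylene end and C7 carries one hydrogen, with N9 between them. Two bonds form, C7-C1 and C2-C5. C1-C5 drops to a single bond, and C7-N9 drops from a triple to a double bond. The product holds a five-membered ring.

The step drawn here, read from left to right, is a 1,3-dipolar cycloaddition of a nitrile ylide to an alkene.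

The forecaster reasoned that the filled orbital of the ylide was largest at C2 (probably a mistake, as in a simple nitrile ylide it is usually largest at the nitrile carbon, C7) and the empty orbital of the alkene largest at C1. From that premise about the ylide, it concluded that the pairing of the new bonds was inverted. It reasoned that the C7-C1 bond had to form at a carbon bearing two methyl groups. The forecaster judged the dimethylamide group a weaker acceptor than an ester group. The forecaster concluded that the barrier would lie noticeably above that of a plain acceptor. The reaction should release much energy, because two sigma bonds would replace two pi bonds and the ylide would lose its charge separation. The two methyl groups on C1 should trim that release slightly through eclipsing.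

The transition state has the s-cis shape: the oxygen of the carbonyl group on C5 stands on the same side of its bond to C5 as the double bond C1-C5.

For what follows, energies are given in electronic energy at ωB97M-V/def2-TZVP//B3LYP-D3(BJ)/def2-SVP in the gas phase and a barrier is counted from the separated molecules, unless something else is named. The calculation finds a 5.5 kcal/mol barrier at ωB97M-V/def2-TZVP//B3LYP-D3(BJ)/def2-SVP in the gas phase, in electronic energy, above the separated molecules. The blind forecast of 12.0 kcal/mol for the barrier in electronic energy above the separated molecules at ωB97M-V/def2-TZVP//B3LYP-D3(BJ)/def2-SVP in the gas phase lies 6.5 kcal/mol over the calculated value.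

The next kind of energy brings a 6.9 kcal/mol barrier at ωB97M-V/def2-TZVP//B3LYP-D3(BJ)/def2-SVP in the gas phase, in electronic energy with zero-point energy, above the separated molecules. The quantity after it is the heat taken up at constant pressure on the way to the saddle point. For this quantity the step has a 6.2 kcal/mol barrier at ωB97M-V/def2-TZVP//B3LYP-D3(BJ)/def2-SVP in the gas phase, in enthalpy, above the separated molecules. Turning to free energy, the saddle point stands at a 19.3 kcal/mol barrier at ωB97M-V/def2-TZVP//B3LYP-D3(BJ)/def2-SVP in the gas phase, in free energy (harmonic, 1 atm), above the separated molecules. A separate treatment of the low modes gives a 19.5 kcal/mol barrier at ωB97M-V/def2-TZVP//B3LYP-D3(BJ)/def2-SVP in the gas phase, in free energy (low modes after Grimme, 1 atm), above the separated molecules. The other standard state gives a 17.5 kcal/mol barrier at ωB97M-V/def2-TZVP//B3LYP-D3(BJ)/def2-SVP in the gas phase, in free energy (harmonic, 1 M), above the separated molecules. With both changes in place, the step has a 17.6 kcal/mol barrier at ωB97M-V/def2-TZVP//B3LYP-D3(BJ)/def2-SVP in the gas phase, in free energy (low modes after Grimme, 1 M), above the separated molecules.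

The step leads to the ring. It has a reaction energy of -73.7 kcal/mol at ωB97M-V/def2-TZVP//B3LYP-D3(BJ)/def2-SVP in the gas phase, in electronic energy, between the separate, relaxed molecules of the two sides. It also has a reaction energy of -67.3 kcal/mol at ωB97M-V/def2-TZVP//B3LYP-D3(BJ)/def2-SVP in the gas phase, in electronic energy, between the minima at the two ends of the path. A further value is a reaction energy of -58.3 kcal/mol at B3LYP-D3(BJ)/def2-SVP in the gas phase, in electronic energy, between the minima at the two ends of the path. The blind forecast of -52.0 kcal/mol for the reaction energy in electronic energy between the separate, relaxed molecules of the two sides at ωB97M-V/def2-TZVP//B3LYP-D3(BJ)/def2-SVP in the gas phase lies 21.7 kcal/mol over the calculated value.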